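On the board we have two molecules: a bromopropene, with methyl and bromine on opposite ends of a carbon-carbon double bond, and peracetic acid, an acetyl group carrying a hydroperoxy unit.

`C/[CH:10]=[CH:3]/Br.C[C:1](=[O:6])[O:5][OH:2]>>C[C@H:10]1[C@H:3](Br)[O:2]1.C[C:1]([OH:6])=[O:5]`

On the product side stand a three-membered oxygen ring and acetic acid. C10-O2 forms, C3-O2 forms and H2-O6 forms; O2-H2 breaks and O2-O5 breaks. In the calculation, where the path begins and where it ends, the molecules lie side by side in one complex.

The Wiberg bond orders (IAO basis, at B3LYP-D3(BJ)/def2-SVP) of the bonds that change, each at the reactant end of the path, at the transition state and at the product end: C10-O2 0.01, 0.38, 0.88; C3-O2 0.01, 0.25, 0.97; H2-O6 0.06, 0.17, 0.75; O2-H2 0.78, 0.70, 0.10; O2-O5 0.97, 0.49, 0.00; O5-C1 1.10, 1.33, 1.76; C10-C3 1.90, 1.46, 0.99; C1-O6 1.74, 1.57, 1.13.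

O2-O5 is the peroxide link of the peracid, and O2-H2 is the bond from the terminal oxygen to its hydrogen; of the bonds that form or break, O2-O5, which breaks, has come furthest at the transition state, 49% of its change in bond order, and O2-H2, which breaks, least, 12%.

Again reactant end, transition state, product end of the path: the named atoms' IAO charges, at B3LYP-D3(BJ)/def2-SVP, in e: C10 -0.12, 0.00, 0.09; C3 -0.22, -0.16, 0.02; O2 -0.33, -0.37, -0.37; H2 0.35, 0.34, 0.34; O5 -0.15, -0.34, -0.48; C1 0.52, 0.52, 0.53; O6 -0.46, -0.52, -0.48.

O5 is the inner peroxide oxygen, the one joined to the acetyl carbon C1, and among the named atoms O5 has become more negative by 0.19 e on the way to the transition state, more than any other. C10 is the alkene carbon that bears the methyl group, next to the bromine-bearing C3, and among the named atoms C10 has become more positive by 0.12 e on the way to the transition state, more than any other. By the transition state about half of the shift in charge on the named atoms has taken place. The Wiberg orders of an atom's own changing bonds, summed at the reactant end of the path, then at the transition state, then at the product end: O5 (O2-O5 and O5-C1): 2.07, 1.82, 1.76, with a value at the transition state that is neither its lowest nor its highest by as much as 0.10; C10 (C10-O2 and C10-C3): 1.91, 1.84, 1.87, with less than 0.10 between the three.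

For the transfer of O2 from the peracid to the alkene we write down what the calculation gives, a barrier in electronic energy above the separated molecules at ωB97M-V/def2-TZVP//B3LYP-D3(BJ)/def2-SVP in the gas phase that comes to 27.0 kcal/mol.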